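Bonds to make and break in `C[C:8](=[CH2:5])[CH2:7][O:3][C:2](C(F)(F)F)=[NH:1]>>C[C:8]([CH2:5][NH:1][C:2](C(F)(F)F)=[O:3])=[CH2:7]`: N1-C5 has to form and O3-C7 has to break. As drawn, from left to right, this step is a [3,3]-sigmatropic rearrangement of an allylic imidate to an amide (the Overman type).

Left side, read along the chain. C5 is a terminal methylene carbon, double-bonded to C8. C8 carries a methyl group and is also bonded to C7. C7 is a methylene carbon bonded to O3, and O3 links it to C2. C2 carries the trifluoromethyl group and is double-bonded to N1, which carries one hydrogen and stands at the other end of the chain. So the reactant is the imidate, with its oxygen on the allylic methylene carbon.

Right side, same atoms. N1 is now bonded to C5 and to C2, and it keeps its hydrogen. C2 keeps the trifluoromethyl group and is double-bonded to O3, which gives the amide group. C5 is a methylene carbon between N1 and C8. C8 keeps its methyl group and is double-bonded to C7, and C7 is now the terminal methylene carbon.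

Account of the step: N1-C5 is the new bond and O3-C7 is lost, so one bond forms and one breaks. Four other bonds change in the same step. C2-O3 rises to a double bond and N1-C2 drops to a single bond, on the nitrogen-carbon-oxygen side. C7-C8 rises to a double bond and C8-C5 drops to a single bond, on the three-carbon side. No hydrogen moves, and reactant and product are isomers.

What sits on the reacting atoms, as drawn: each three-atom unit has one substituent, on its central atom. The methyl group is on C8, the centre of the C5, C8, C7 unit. The trifluoromethyl group is on C2, the centre of the N1, C2, O3 unit. The ends of the units carry hydrogens alone: two each on C5 and C7, one on N1, none on O3. At the saddle point the reacting atoms N1, C2, O3, C7, C8 and C5 form a ring of six atoms, a chair.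

How far a bond has come means the share that it has made of its change in Wiberg bond order between the path's two ends; energies are electronic, at B3LYP-D3(BJ)/def2-SVP, in the gas phase, counted from the minimum at the reactant end of the path. 32.8 kcal/mol up to the saddle point, -19.2 kcal/mol from end to end of the path. The saddle point in numbers: N1-C5 2.21 Å (bond order 0.30) and O3-C7 2.00 Å (bond order 0.37). There the two forming and breaking bonds have come 45% of their way on the mean; in its class, 90 steps computed alike, the median is 45% and eight of ten lie between 43% and 48%: this step lies inside that span. Cut in two at their median reaction energy, -19.1 kcal/mol, these steps part so: the more downhill half has its saddle points at a median of 45%, the other half at 46%: in this class the two halves do not part clearly; this step is of the more downhill half. Beside two other classes computed alike, from the most downhill on, each with its median reaction energy and the median of how far the bonds have come at its saddle points: 78 steps of the kind a Diels-Alder reaction with an alkyne as the dienophile: -54.9 kcal/mol, 29%; this step's own class, 90 steps: -19.1 kcal/mol, 45%; 408 steps of the kind a cheletropic loss of sulfur dioxide from a 3-sulfolene to a diene: +1.1 kcal/mol, 54%. Of every 100 steps of this step's class 0 have the bond in N1-C5's place further along at the saddle point, 92 the one in O3-C7's place, and in 8 the two are level or no call can be made; in this step O3-C7 is the further along. At the more reliable ωB97M-V/def2-TZVP the median reaction energy for the cheletropic loss of sulfur dioxide from a 3-sulfolene to a diene would be about +14 kcal/mol in place of +1.1 kcal/mol.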